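What bonds change in the step `c1c(c(OC[CH:3]=[CH2:9])[c:6]c(C(O)=O)c1)C1SC[C@H](C(=O)O)N=1>>O=C(O)c1ccc(c2OC[C@@H:3]([CH2:9])[c:6]21)C1SC[C@@H](N=1)C(O)=O`, and how high is its barrier?

C3-C6 has to form, and as drawn no bond has to break. C9-C3, a double bond in the reactant, falls to a single bond. The change drawn is an attack of an aryl radical on an allyl group that closes a five-membered ring. C6 is the benzene ring carbon that carries no hydrogen in the reactant, and its two ring neighbours are the carbon bearing a carboxylic acid group and the carbon bearing the ether oxygen. C3 is the inner carbon of the allyl group, joined to the methylene next to that oxygen, and C9 is the terminal carbon. In the product, C3 is a ring member and carries C9 as a methylene end with the unpaired electron. The remaining substituent, a ring of nitrogen and sulfur with its own carboxylic acid group, sits on the ring carbon next to the ether-bearing carbon.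

How far apart are C3 and C6 in the transition state, and how much has C9-C3 stretched there? The reactant has C9-C3 at 1.32 Å at the start of the path. The transition state shows C3-C6 measuring 2.38 Å in the transition state and C9-C3 measuring 1.34 Å in the transition state. The product has C3-C6 of length 1.52 Å at the path's product end and C9-C3 measuring 1.49 Å at the end of the path.

How high does the barrier lie, and where does the step end? For the energies, the zero is the minimum on the reactant side, with gas-phase electronic energy. A neural network potential named OrbMol v2 produced energies and geometries. The computation gives a 2.2 kcal/mol barrier. The step as drawn comes with a reaction energy of -36.4 kcal/mol between the minima at either end. The barrier rests on a single starting conformer. The potential was trained to match ωB97M-V/def2-TZVPD.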